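`F/[CH:1]=[CH:5]/[CH2:4][SiH3:8]>>F[C@H:1]([CH:5]=[CH2:4])[SiH3:8]`

`FC(F)(F)c1ccc(/[CH:1]=[CH:5]/[CH2:4][SiH3:8])cc1>>FC(F)(F)c1ccc([C@@H:1]([CH:5]=[CH2:4])[SiH3:8])cc1`

One class holds both reactions shown: taken from left to right as drawn, either one is a 1,3-silyl shift of an allylsilane.

The fluoro member and the 4-(trifluoromethyl)phenyl member share one reacting core: the three-carbon chain C1, C5, C4 and the silyl group around Si8. On the left-hand side of each reaction stands an allylsilane, with Si8 bonded to the methylene carbon C4 and a double bond between C5 and C1. On the right-hand side stands its isomer, with Si8 bonded to C1 and C4 as the methylene end of a terminal double bond. The bond changes are the same in both members. Si8-C1 is a new bond, and Si8-C4 is lost. C4-C5 rises to a double bond, and C5-C1 drops to a single bond.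

The one group that is changed is the substituent on C1. In the fluoro member it is a fluorine atom. In the 4-(trifluoromethyl)phenyl member it is a benzene ring joined to C1 through one ring carbon, with the trifluoromethyl group para to that junction. On each side, then, the group stands directly on an atom whose bonds change: on the left-hand side C1 is doubly bonded to C5, and on the right-hand side C1 is singly bonded to C5 and also carries Si8. In the 4-(trifluoromethyl)phenyl member the junction ring carbon is next to C1, and the trifluoromethyl group is further off, across the ring.

Two reaction energies within 1.0 kcal/mol of each other are too close to call; otherwise the more negative one is named as the lower; structures are not part of the comparison: reactants and products are those of B3LYP-D3(BJ)/def2-SVP, and so are the harmonic frequencies; either member's reaction energy is a difference between the reactant and the product, each at its lowest located minimum: right-hand side less left-hand side; neither the level nor the medium changes: each number is a reaction energy at B3LYP-D3(BJ)/def2-SVP in the gas phase; in the free energies the temperature is 298.15 K and each molecule is an ideal gas at 1 atm.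

In electronic energy the reaction energy of the fluoro member is 5.6 kcal/mol and that of the 4-(trifluoromethyl)phenyl member 6.5 kcal/mol; with a difference of 0.9 kcal/mol no lower member is named.

For the reaction energy in free energy the calculation returns 5.8 kcal/mol for the fluoro member and 6.9 kcal/mol for the 4-(trifluoromethyl)phenyl member: a difference of 1.1 kcal/mol, and the fluoro member lies lower.

The difference, the 4-(trifluoromethyl)phenyl member's reaction energy less the fluoro member's, is what a formal exchange would cost or give: the 4-(trifluoromethyl)phenyl member's reaction forwards together with the fluoro member's backwards.

The shifts from electronic energy to free energy are +0.2 kcal/mol (the fluoro member) and +0.4 kcal/mol (the 4-(trifluoromethyl)phenyl member); that takes the difference from +0.9 kcal/mol to +1.1 kcal/mol: a change of 0.2 kcal/mol.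

In this class, where 241 pairs of 183 reactions are counted, signs aside, the median is 0.4 kcal/mol for a reaction energy's shift and 0.4 kcal/mol for a difference's change, and 0.9 kcal/mol bounds the change in eight pairs out of ten; ranking is possible in electronic energy for 133 pairs: in free energy the ranking comes out the same in 111, opposite in none, too close to call in 22; this pair was itself counted.

If the pair is a new one of this class, take the difference in free energy to be its value in electronic energy: within 0.9 kcal/mol of that value eight times out of ten; the ranking is kept in 111 of 133 ranked pairs; single reaction energies are shifted no more than differences in this class: 0.4 kcal/mol against 0.4 kcal/mol in the median; the counts compare one setting with the other and give no verdict on the harmonic treatment.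

Held against that rule, this pair's difference changes by 0.2 kcal/mol, within the rule's 0.9 kcal/mol; the call is too close in electronic energy; in free energy the lower reaction energy belongs to the fluoro member.

How often such an estimate holds was counted on some computed cases of the class; for further cases it may hold less often.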